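`CC[N+:2](=[CH2:4])[O-:5].CO[CH:3]=[CH2:9]`

Both reactions use the same alkene, `[CH2:9]=[CH:3]OC`, and both join it to a partner with the same three-atom core: C4 doubly bonded to N2 and O5 singly bonded to N2, with a positive charge on N2 and a negative one on O5. The alkene brings C3, which carries the methoxy group, and the end carbon C9. The ethyl case is drawn as `CC[N+:2](=[CH2:4])[O-:5].CO[CH:3]=[CH2:9]>>CC[N:2]1[CH2:4][C@H:3](OC)[CH2:9][O:5]1`. Two bonds form, C4-C3 and O5-C9, and a ring of five atoms closes: N2, C4, C3, C9, O5. The C4-N2 bond drops to a single bond, and C3-C9 drops to a single bond as well.

The phenyl case, `c1ccc([N+:2](=[CH2:4])[O-:5])cc1.CO[CH:3]=[CH2:9]>>CO[C@H:3]1[CH2:4][N:2](c2ccccc2)[O:5][CH2:9]1`, carries the same labels. One thing differs: the group on N2. In one reaction it is an ethyl group, in the other a phenyl ring attached through one ring carbon. N2 forms no new bond itself, yet it holds both C4 and O5, the atoms of the partner that do. The change sits next to those two atoms, one bond away from each.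

What does the swap do to the barrier? Does it touch C4-C3, the bond at the carbon end, in a different way from O5-C9, the bond at the oxygen end? Does it move the point where the step ends?

For energies, here the level is ωB97M-V/def2-TZVP//B3LYP-D3(BJ)/def2-SVP in the gas phase, energies are told in electronic energy and a barrier is measured from the separated molecules, save where something else is named. In the calculation, going from the phenyl member to the ethyl member raises the barrier in electronic energy above the separated molecules at ωB97M-V/def2-TZVP//B3LYP-D3(BJ)/def2-SVP in the gas phase by 3.9 kcal/mol, from 16.1 kcal/mol to 20.0 kcal/mol.

Now to each transition state. The charges are IAO charges and the bond orders are of Wiberg's kind, in the IAO basis, at B3LYP-D3(BJ)/def2-SVP. The calculation has an endo transition state for the ethyl member and an endo one for the phenyl member, each with the reacting atoms in a ring of five atoms. Where on the path does each stand? The transition state is central in both members.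

Start with C4-C3, the bond at the carbon attached to N2, then take O5-C9, the bond at the oxygen attached to N2. How much of its change in bond order has each made, what charge do C4, O5, C3 and C9 carry, and how evenly do the two bonds form? Set side by side, the two members are about the same in the mean share of their change in bond order that the two forming bonds have made, the charge on C4, the charge on O5, the charge on C3, the charge on C9 and the synchronicity, all at the transition state.

Then the end of the path, the ring product of each member. Here, the reaction energy in electronic energy between the separate, relaxed molecules of the two sides at ωB97M-V/def2-TZVP//B3LYP-D3(BJ)/def2-SVP in the gas phase for the phenyl member, -34.1 kcal/mol, is lower than that for the ethyl member, -29.5 kcal/mol.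

The calculation that built the geometries carries barriers of its own, and there the barrier in electronic energy above the separated molecules at B3LYP-D3(BJ)/def2-SVP in the gas phase for the ethyl member, 14.9 kcal/mol, is higher than that for the phenyl member, 9.8 kcal/mol.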